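`CCC(=O)c1ccc(-[n:5]2[n:1][n:4][c:3](C)[n:8]2)cc1`

Two bonds have to be broken in this step, C3-N4 and N5-N1, and no bond has to be made between atoms that stand apart in the reactant. The whole change is written `CCC(=O)c1ccc(-[n:5]2[n:1][n:4][c:3](C)[n:8]2)cc1>>CCC(=O)c1ccc([N-:5][N+:8]#[C:3]C)cc1.[N:1]#[N:4]`.

The reactant, `CCC(=O)c1ccc(-n2nnc(C)n2)cc1`, is built from two rings. One is a tetrazole, a five-membered ring of four nitrogen atoms and one carbon atom. The other is a benzene ring, joined by a single bond to a ring nitrogen of the tetrazole, and it carries a propanoyl group para to that bond. In the labelled drawing, `CCC(=O)c1ccc(-[n:5]2[n:1][n:4][c:3](C)[n:8]2)cc1`, the nitrogen that bears the aryl group is N5. Its two ring neighbours are N1 and N8. N1 is bonded in turn to N4, and N4 to C3, which carries a methyl group and closes the ring through N8.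

The two bonds that break lie on either side of the pair N1 and N4, so these two atoms end up in one molecule of their own, dinitrogen, `[N:1]#[N:4]`, in which N1-N4 is drawn as a triple bond. The three remaining ring atoms stay joined as an open chain running from N5 through N8 to C3. This chain is the core of the other product, the nitrile imine `C[C:3]#[N+:8][N-:5]c1ccc(C(=O)CC)cc1`, in which C3-N8 is drawn as a triple bond. N8 carries a formal positive charge and N5 a formal negative charge. The methyl group stays on C3 at one end of the chain, and the aryl group stays on N5 at the other end, with the propanoyl group still para to N5 on the benzene ring.

A card of this reaction's class is counted over 39 reactions that we have computed ourselves, each with a path that joins its two ends; each is, as drawn, a loss of dinitrogen from a 2,5-disubstituted tetrazole to a nitrile imine; all of them have an acceptor group, an alkyl group or a substituted alkyl group as their varied group; of this reaction the same holds, and the card was counted without it. At ωB97M-V/def2-TZVP//B3LYP-D3(BJ)/def2-SVP in the gas phase, all energies are electronic; a barrier counts from the minimum at the reactant end of the path. On the card the middle eight tenths of the barriers run from 45.7 kcal/mol to 52.9 kcal/mol, around a median of 51.5 kcal/mol: that median is the estimate for this reaction. Tried on its own members, each left out in turn, the median of the others misses the calculated barrier by 2.3 kcal/mol on the mean; 79% of these estimates lie within two kcal/mol. Calculated, this reaction's barrier is 45.5 kcal/mol. Against the card's middle eight tenths this barrier lies under the span's lower end. The estimate came out 6.0 kcal/mol too high, a miss larger than the card's mean error of 2.3 kcal/mol. At the saddle point, for C3-N4 the card's middle eight tenths run from 1.78 Å to 1.83 Å; the median of all, 1.81 Å, is the estimate; the calculated length, 1.77 Å, lies 0.04 Å from it; for N5-N1 the card's middle eight tenths run from 2.13 Å to 2.26 Å; the median of all, 2.16 Å, is the estimate; the calculated length, 2.19 Å, lies 0.03 Å from it. As judged by how far its bonds have changed, the saddle point is late.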